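`FC(F)(F)[C:8]#[N+:7][S-:2].C1C[C:3](=[O:6])C1`

Groups on the reacting atoms: a trifluoromethyl group sits on C8 of the nitrile sulfide `FC(F)(F)C#[N+][S-]`, and two ring methylene groups flank C3, the carbonyl carbon of cyclobutanone `O=C1CCC1`. The whole reaction with its labels: `FC(F)(F)[C:8]#[N+:7][S-:2].C1C[C:3](=[O:6])C1>>FC(F)(F)[C:8]1=[N:7][S:2][O:6][C:3]12CCC2`. The step drawn here, read from left to right, is a 1,3-dipolar cycloaddition of a nitrile sulfide to a carbonyl group. This way round is one of two ways in which these two partners could add; calculation alone does not settle which way such partners take in an experiment. In the nitrile sulfide, C8 is triple-bonded to N7, N7 carries the formal positive charge, and S2 is the terminal atom with the formal negative charge. The other partner brings its carbonyl group, with C3 double-bonded to O6 in a four-membered carbocycle. Two bonds form: C8-C3 joins the nitrile carbon to the carbonyl carbon, and S2-O6 joins the sulfur to the carbonyl oxygen. C8-N7 is drawn as a double bond in the product, and C3-O6 drops to a single bond. New in the product is a five-membered ring of C8, N7, S2, O6 and C3, spiro-fused to the cyclobutane ring at C3. C3 now bears O6, C8 and its two ring methylene carbons, while S2 bears N7 and O6, with the formal charges on N7 and S2 gone. Both barriers are electronic energies in the gas phase, counted from the separated molecules, on geometries from B3LYP-D3(BJ)/def2-SVP. This step's barrier is 18.3 kcal/mol at M06-2X/def2-TZVP and 16.7 kcal/mol at ωB97M-V/def2-TZVP: it moves by -1.6 kcal/mol. For that change the class's median is -1.9 kcal/mol over 52 steps computed alike; eight of ten lie between -2.4 kcal/mol and -1.4 kcal/mol; this step lies inside that span. For a next step computed alike, put the ωB97M-V/def2-TZVP barrier at the M06-2X/def2-TZVP barrier plus the class's median, allowance 0.5 kcal/mol: in the class itself that held for eight of ten or more of the steps. This step's own barriers, 18.3 kcal/mol at M06-2X/def2-TZVP and 16.7 kcal/mol at ωB97M-V/def2-TZVP, differ by 1.6 kcal/mol; the sum with the median, 16.4 kcal/mol, is 0.3 kcal/mol off, within the allowance. This step does not belong to the 52 steps counted.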